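The bonds to be made and broken stand in the drawn reaction `C[C:1](C)=[N:6][CH2:2]C>>C[C:1](C)=[NH+:6][CH-:2]C`: N6-H2 forms and C2-H2 breaks. In this step a hydrogen-nitrogen bond forms and a carbon-hydrogen bond breaks; the steps of its class, steps that start from one molecule, taken from two public data sets and computed anew, all share this pattern of bonds between the same elements. Of a structure only the changing bonds, and which of them have an atom in common, decide on membership; 9 non-hydrogen atoms is the largest member's size. The reactant is a single neutral imine with no ring in it. C1 is the imine carbon; it carries two methyl groups and is joined to N6 by a double bond. N6 bears no hydrogen as drawn, and its other bond, C2-N6, joins it to the ethyl group, whose methylene carbon is C2. Besides N6, C2 holds a methyl group and two hydrogens, one of which is H2. N6 and C2 are directly bonded, so the atom that receives H2 is the neighbour of the atom that gives it up. The one new bond of the product is N6-H2: N6 now carries the former H2 and a positive formal charge, while C2, with one hydrogen and the methyl group, carries a negative formal charge. At the saddle point, H2, C2 and N6 form a three-membered ring of reacting atoms, and C1 lies outside it. Both barriers count from the minimum at the reactant end of the path, at B3LYP-D3(BJ)/def2-SVP in the gas phase, with geometries and harmonic frequencies of that level; in this class one molecule passes through the saddle point. To the electronic barrier is added the change in zero-point energy, the energy that a molecule's vibrations keep even at absolute zero. -3.6 kcal/mol: that is the correction of this step, whose barrier is 68.9 kcal/mol in electronic energy and 65.3 kcal/mol with zero-point energy. In the 197 steps counted for this class the median correction is -3.7 kcal/mol, four in five from -4.3 kcal/mol to -3.2 kcal/mol; this step's correction lies inside that range. The rule to carry over: electronic barrier less 3.7 kcal/mol gives the barrier with zero-point energy, within 0.6 kcal/mol for at least four in five counted steps. For this step the median correction gives 65.2 kcal/mol, the computed barrier 65.3 kcal/mol: a gap of 0.1 kcal/mol, inside the margin.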